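`[CH2:4]=[N+:9]=[N-:2].CC(C)[C:7]#[CH:8]`

An isopropyl group sits on C7 and one hydrogen on C8 in `[CH2:4]=[N+:9]=[N-:2].CC(C)[C:7]#[CH:8]>>CC(C)[C:7]1=[CH:8][CH2:4][N:9]=[N:2]1`. The step drawn here, read from left to right, is a 1,3-dipolar cycloaddition of a diazo compound to an alkyne.

What stands on each side? On the left is diazomethane, a chain of C4, N9 and N2, with two hydrogens on C4, a formal positive charge on N9 and a formal negative charge on N2. Beside it is a terminal alkyne, its triple bond running between C7 and C8. On the right is one molecule, a five-membered ring of C7, C8, C4, N9 and N2.

Which bonds are new? Two bonds form. C4, the carbon end of the diazo group, forms the new bond C4-C8 to the alkyne carbon that bears the hydrogen. N2, the terminal nitrogen, forms the new bond N2-C7 to the alkyne carbon that bears the isopropyl group.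

What is gone from the left side? No bond breaks outright in the drawing. C4-N9 drops to a single bond, and C8-C7 is a double bond in place of a triple bond. The formal charges on N9 and N2 are gone as well.

Geometries, harmonic frequencies and energies are all computed at B3LYP-D3(BJ)/def2-SVP in the gas phase; the two reaction energies told here are taken between the separate, relaxed molecules of the two sides, as the product side's energy less the reactant side's; in this class two molecules become one; 298.15 K, every species an ideal gas at 1 atm. This step's reaction energy is -56.1 kcal/mol in electronic energy and -38.4 kcal/mol in free energy: a correction of +17.7 kcal/mol. The entropy term alone comes to +13.9 kcal/mol: the product is one molecule where two moved and turned freely, and that motion is now vibration; zero-point energy and thermal enthalpy make up the other +3.8 kcal/mol of the correction. Over all 22,021 computed steps in which two molecules become one, whatever their class, none larger than 28 non-hydrogen atoms, the corrections centre on a median of +18.1 kcal/mol, with four in five between +16.1 kcal/mol and +19.7 kcal/mol; where no class is known, add 18.1 kcal/mol to the electronic reaction energy and keep a margin of 2.0 kcal/mol. That margin comes from the classes counted, most of them cycloadditions, and does not hold for every class: many steps that join two molecules add only about 15 kcal/mol. In this one class 479 steps are counted: median correction +17.6 kcal/mol, four fifths of them between +15.8 kcal/mol and +19.3 kcal/mol; the step told here stands inside that range. Knowing the class sharpens the estimate: add 17.6 kcal/mol to the electronic reaction energy of a further step to reach the one in free energy, margin 1.8 kcal/mol (how far that range reaches from its median); such a margin covers the correction alone and says nothing of how accurate either reaction energy is. For this step the coarser estimate is -38.0 kcal/mol, the computed value -38.4 kcal/mol: 0.4 kcal/mol away, inside the coarser rule's margin of 2.0 kcal/mol. Worked with the class's median, -56.1 kcal/mol plus 17.6 kcal/mol comes to -38.5 kcal/mol, 0.1 kcal/mol from the computed -38.4 kcal/mol, inside the class's margin of 1.8 kcal/mol; here the class's rule comes nearer.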